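Start with what has to be made and broken in `CC(C)(C)c1c[nH:1][c:2](=[O:5])cn1.[OH2:7]>>CC(C)(C)c1c[n:1][c:2]([OH:5])cn1.[OH2:7]`: H1-O7 and O5-H7 form, H1-N1 and O7-H7 break. In the drawn reactant, H1 is bonded to N1, O5 is the carbonyl oxygen on C2, and H7 belongs to the water molecule, whose oxygen is O7. In the product, the former H1 is on O7, the former H7 is on O5, and N1 carries no hydrogen. C2-O5 drops to a single bond. The ring has six atoms, two of them nitrogen, and carries a tert-butyl group that takes no part in any of this. The water goes in as water and comes out as water, with one hydrogen exchanged for another.

As drawn, from left to right, this step is a tautomerisation by a 1,3-proton shift over one relay molecule.

A chemist planning around this step wants one number for the barrier, but what does that number mean? How high is the climb to the saddle point? Where does the count begin: with the two molecules apart, or with the pair already lying together? And how far does the figure move when the same geometries go to other levels?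

For the numbers, the level here is ωB97M-V/def2-TZVP//B3LYP-D3(BJ)/ma-def2-SVP (with p functions on hydrogen) in a conductor-like polarizable continuum model of water and the kind of energy electronic energy, save where another is named; a barrier is measured from the separated molecules; the geometries were optimised in that medium too. The climb to the saddle point comes out as a barrier in electronic energy above the separated molecules at ωB97M-V/def2-TZVP//B3LYP-D3(BJ)/ma-def2-SVP (with p functions on hydrogen) in a conductor-like polarizable continuum model of water that comes to 12.4 kcal/mol. The two partners can also meet and form a complex, and that gives a second starting point. The same saddle point then stands at a barrier in electronic energy above the complex of the two partners at ωB97M-V/def2-TZVP//B3LYP-D3(BJ)/ma-def2-SVP (with p functions on hydrogen) in a conductor-like polarizable continuum model of water that comes to 16.0 kcal/mol.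

The method used to optimise the geometries has its own figure for the gap between the two zeros. Counted from the complex of the two partners the barrier in electronic energy at B3LYP-D3(BJ)/ma-def2-SVP (with p functions on hydrogen) in a conductor-like polarizable continuum model of water is 4.2 kcal/mol higher than counted from the separated molecules. One caution: in a basis of this size each partner borrows the other's basis functions once the two are close, which lowers the complex and the transition state by a few kcal/mol against the separated molecules (basis-set superposition).

Now keep the geometries and change the method. The barrier in electronic energy above the separated molecules in a conductor-like polarizable continuum model of water, always with the saddle point and the minima on both sides as optimised at B3LYP-D3(BJ)/ma-def2-SVP (with p functions on hydrogen), comes to 11.1 kcal/mol at B3LYP-D3(BJ)/ma-def2-SVP (with p functions on hydrogen), 11.6 kcal/mol at B3LYP-D3(BJ)/def2-TZVP, 10.9 kcal/mol at M06-2X/def2-TZVP and 12.4 kcal/mol at ωB97M-V/def2-TZVP.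

That leaves the question of where the step leads. The path ends with a reaction energy in electronic energy between the minima at the two ends of the path at ωB97M-V/def2-TZVP//B3LYP-D3(BJ)/ma-def2-SVP (with p functions on hydrogen) in a conductor-like polarizable continuum model of water that comes to 1.2 kcal/mol. The geometry's own method gives a reaction energy in electronic energy between the minima at the two ends of the path at B3LYP-D3(BJ)/ma-def2-SVP (with p functions on hydrogen) in a conductor-like polarizable continuum model of water that comes to 3.4 kcal/mol.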